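`[CH:1]#[N+:6][CH2-:9].CC(C)(C)[C:8]#[C:3]C`

The bonds we have to make are C1-C3 and C9-C8, and we write them into the whole reaction: `[CH:1]#[N+:6][CH2-:9].CC(C)(C)[C:8]#[C:3]C>>CC(C)(C)[C:8]1=[C:3](C)[CH:1]=[N:6][CH2:9]1`. Nothing on the drawing comes apart outright. C3-C8 is a triple bond on the left and a double bond on the right, and so is C1-N6. One partner is a chain of three atoms, C1, N6 and C9, with a positive charge on N6 and a negative charge on C9. The alkyne carries a tert-butyl group on C8 and a methyl group on C3. C1 joins the carbon with the methyl group, and C9 joins the carbon with the tert-butyl group. The product on the right is a five-membered ring. As drawn, from left to right, this step is a 1,3-dipolar cycloaddition of a nitrile ylide to an alkyne.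

What do we ask of this step? How high is the saddle point between the two partners and the ring? And when we say the barrier, which number do we mean, given that one saddle point carries several?

Barriers are counted from the complex of the two partners; unless something else is named they are given in electronic energy, in the gas phase, at ωB97M-V/def2-TZVP//B3LYP-D3(BJ)/def2-SVP. The calculation gives a barrier of 16.2 kcal/mol in electronic energy above the complex of the two partners at ωB97M-V/def2-TZVP//B3LYP-D3(BJ)/def2-SVP in the gas phase. Let us start from that bare figure and walk through the kinds of energy. With zero-point energy included, we have a barrier of 16.7 kcal/mol in electronic energy with zero-point energy above the complex of the two partners at ωB97M-V/def2-TZVP//B3LYP-D3(BJ)/def2-SVP in the gas phase. Enthalpy comes next, with a barrier of 15.5 kcal/mol in enthalpy above the complex of the two partners at ωB97M-V/def2-TZVP//B3LYP-D3(BJ)/def2-SVP in the gas phase. What enters a rate constant is the reversible work of carrying the system from its starting minimum to the saddle point at fixed temperature and pressure. The harmonic treatment gives us a barrier of 20.3 kcal/mol in free energy (harmonic, 1 atm) above the complex of the two partners at ωB97M-V/def2-TZVP//B3LYP-D3(BJ)/def2-SVP in the gas phase. At the other standard state we write a barrier of 20.3 kcal/mol in free energy (harmonic, 1 M) above the complex of the two partners at ωB97M-V/def2-TZVP//B3LYP-D3(BJ)/def2-SVP in the gas phase. Treating the low modes after Grimme, we arrive at a barrier of 18.7 kcal/mol in free energy (low modes after Grimme, 1 atm) above the complex of the two partners at ωB97M-V/def2-TZVP//B3LYP-D3(BJ)/def2-SVP in the gas phase. The other standard state then gives a barrier of 18.7 kcal/mol in free energy (low modes after Grimme, 1 M) above the complex of the two partners at ωB97M-V/def2-TZVP//B3LYP-D3(BJ)/def2-SVP in the gas phase.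

We can take that walk once again from the level of the geometry. Going from electronic energy to free energy (harmonic, 1 atm) at B3LYP-D3(BJ)/def2-SVP in the gas phase raises the barrier, counted from the complex of the two partners, by 4.1 kcal/mol. With the low modes treated after Grimme, going from electronic energy to free energy (low modes after Grimme, 1 atm) at B3LYP-D3(BJ)/def2-SVP in the gas phase raises the barrier, counted from the complex of the two partners, by 2.5 kcal/mol.

Now we leave the kind of energy alone and change the method. With the saddle point and the minima on both sides kept as optimised at B3LYP-D3(BJ)/def2-SVP, the barrier in electronic energy above the complex of the two partners in the gas phase comes to 14.9 kcal/mol at B3LYP-D3(BJ)/def2-SVP, 15.5 kcal/mol at B3LYP-D3(BJ)/def2-TZVP, 14.0 kcal/mol at PBE0-D3(BJ)/def2-SVP, 17.9 kcal/mol at ωB97X-D/def2-TZVP and 16.2 kcal/mol at ωB97M-V/def2-TZVP. Let us take these one at a time. Set against B3LYP-D3(BJ)/def2-SVP, B3LYP-D3(BJ)/def2-TZVP//B3LYP-D3(BJ)/def2-SVP moves the barrier, counted from the complex of the two partners, by 0.6 kcal/mol, which counts as about the same, both in electronic energy in the gas phase. Then, set against B3LYP-D3(BJ)/def2-SVP, PBE0-D3(BJ)/def2-SVP//B3LYP-D3(BJ)/def2-SVP moves the barrier, counted from the complex of the two partners, by 0.9 kcal/mol, which counts as about the same, both in electronic energy in the gas phase. The remaining comparison on the board is this one: set against B3LYP-D3(BJ)/def2-SVP, ωB97X-D/def2-TZVP//B3LYP-D3(BJ)/def2-SVP raises the barrier, counted from the complex of the two partners, by 3.0 kcal/mol, both in electronic energy in the gas phase.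

What does a continuum do to the saddle point? For toluene, going from the gas phase to the SMD (solvation model based on density) continuum model of toluene at B3LYP-D3(BJ)/def2-SVP, in electronic energy, moves the barrier, counted from the complex of the two partners, by 0.9 kcal/mol, which counts as about the same. The other model of that solvent says that going from the gas phase to a conductor-like polarizable continuum model of toluene at B3LYP-D3(BJ)/def2-SVP, in electronic energy, moves the barrier, counted from the complex of the two partners, by 1.0 kcal/mol, which counts as about the same. We turn to acetonitrile, where going from the gas phase to the SMD (solvation model based on density) continuum model of acetonitrile at B3LYP-D3(BJ)/def2-SVP, in electronic energy, raises the barrier, counted from the complex of the two partners, by 1.8 kcal/mol. The other model of acetonitrile says that going from the gas phase to a conductor-like polarizable continuum model of acetonitrile at B3LYP-D3(BJ)/def2-SVP, in electronic energy, raises the barrier, counted from the complex of the two partners, by 1.8 kcal/mol.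

Where does the step lead? The path ends with a -83.3 kcal/mol reaction energy in electronic energy between the minima at the two ends of the path at B3LYP-D3(BJ)/def2-SVP in the gas phase. We also note a -87.7 kcal/mol reaction energy in electronic energy between the minima at the two ends of the path at ωB97M-V/def2-TZVP//B3LYP-D3(BJ)/def2-SVP in the gas phase.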